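`C[S@:3](=O)[O:1][CH2:4][C:7](Cl)=[CH2:5]`

Five atoms make up the ring in which the bonds change: S3, O1, C4, C7 and C5. The reaction as drawn is `C[S@:3](=O)[O:1][CH2:4][C:7](Cl)=[CH2:5]>>C[S@@:3](=O)([CH2:5][C:7](Cl)=[CH2:4])=[O:1]`. As drawn, from left to right, this step is a [2,3] rearrangement of an allyl sulfinate to an allyl sulfone. On the left, S3 carries a methyl group, a doubly bonded oxygen and O1, and through O1 it is tied to the methylene carbon C4. C4 is joined to C7, which bears the chlorine and holds the double bond to the terminal methylene carbon C5. On the right, S3 carries the methyl group and two doubly bonded oxygens, one of them O1, and it is joined directly to C5. C7 keeps its chlorine and now holds the double bond to C4. One bond forms and one breaks: C5-S3 is the new bond, and C4-O1 is lost. In the drawing, O1-S3 rises to a double bond, C7-C4 rises to a double bond, and C5-C7 drops to a single bond. The sulfur atom thus changes its link to the allyl unit from oxygen to carbon, and the two end carbons of that unit exchange their roles.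

Throughout, energies are given in electronic energy at B3LYP-D3(BJ)/def2-SVP in the gas phase, unless something else is named, and a barrier is counted from the minimum at the reactant end of the path, and the charges are IAO charges and the bond orders are of Wiberg's kind, in the IAO basis. The path runs in one stage. Where on the way between the two ends does the transition state lie? The transition state lies at 35% of the stretch of the path in which the bonds change. At that saddle point the atoms to look at are S3 and C5 on one side of the ring, C4 and O1 on the other: at 35% of the stretch of the path in which the bonds change the electronic energy at B3LYP-D3(BJ)/def2-SVP in the gas phase is 36.9 kcal/mol above the minimum at the reactant end of the path, with C5-S3 at 2.51 Å (bond order 0.24), C4-O1 at 2.02 Å (0.39). How high is the climb to it? The calculation gives a 36.9 kcal/mol barrier in electronic energy above the minimum at the reactant end of the path at B3LYP-D3(BJ)/def2-SVP in the gas phase. Beside it stands a 37.7 kcal/mol barrier in electronic energy above the minimum at the reactant end of the path at ωB97M-V/def2-TZVP//B3LYP-D3(BJ)/def2-SVP in the gas phase. Which has come further at this point, the new bond at C5 or the one being lost at C4? At the transition state, C5-S3 is less advanced than C4-O1. And how far have the bond changes come on average? Judged by how far the bond changes have come at the transition state, 46% on average (under 40% early, over 60% late), the transition state is central; the per cent of the stretch says where it lies on the way, which is another measure. Now the atoms to look at are again C5 and S3, then C4 and O1: at 76% of the stretch of the path in which the bonds change the electronic energy at B3LYP-D3(BJ)/def2-SVP in the gas phase is 23.4 kcal/mol above the minimum at the reactant end of the path, with C5-S3 at 2.16 Å (bond order 0.54), C4-O1 at 2.48 Å (0.07). At 76% of that stretch the path is not yet at its end: the energy there lies 20.1 kcal/mol above the minimum at the product end of the path. The step has a reaction energy in electronic energy between the minima at the two ends of the path at B3LYP-D3(BJ)/def2-SVP in the gas phase that comes to 3.3 kcal/mol. Do C5-S3 and C4-O1 change together or one after the other? Along the path C5-S3 lags behind C4-O1. As for each bond on its own, C4-O1 is half changed at 30% of the stretch of the path in which the bonds change, and C5-S3 is half changed at 52% of that stretch. Oxidised sulfur needs a larger basis than def2-SVP. On the same geometries the more reliable ωB97M-V/def2-TZVP gives this step a reaction energy of -10.7 kcal/mol. In electronic energy the step is therefore downhill, not uphill.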